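The bonds to be made and broken stand in the labelled reaction `N#CC[C:5]#[N+:7][S-:1].CC(=O)O[CH:4]=[C:3](C)C>>CC(=O)O[C@@H:4]1[C:5](CC#N)=[N:7][S:1][C:3]1(C)C`. Two new bonds are drawn: C5-C4 forms and S1-C3 forms. No bond is drawn as breaking outright. C4-C3, double in the alkene, drops to a single bond, and C5-N7, triple in the reactant, is double in the product. C5 carries the cyanomethyl group, C4 carries the ester oxygen and C3 carries two methyl groups. The reactant bears a formal positive charge on N7 and a formal negative charge on S1; the product is drawn with neither. The product holds a five-membered ring of C4, C5, N7, S1 and C3.

The step drawn here, read from left to right, is a 1,3-dipolar cycloaddition of a nitrile sulfide to an alkene.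

The saddle point of this step and the minima on both sides were optimised at B3LYP-D3(BJ)/def2-SVP in the gas phase; every other level named below is a single point on those geometries. How high is the barrier at the level of the geometries? What does the count give when it starts from the complex of the two partners? What does each single point give for this same saddle point?

Barriers are counted from the separated molecules; unless something else is named they are given in electronic energy, in the gas phase, at B3LYP-D3(BJ)/def2-SVP. The calculation gives a barrier of 1.6 kcal/mol in electronic energy above the separated molecules at B3LYP-D3(BJ)/def2-SVP in the gas phase. The other starting point yields a barrier of 15.8 kcal/mol in electronic energy above the complex of the two partners at B3LYP-D3(BJ)/def2-SVP in the gas phase. Counted from the complex of the two partners the barrier in electronic energy at B3LYP-D3(BJ)/def2-SVP in the gas phase is 14.2 kcal/mol higher than counted from the separated molecules. Keep basis-set superposition in mind: with a double-zeta basis, partners that sit close use each other's basis functions, so the complex and the saddle point both come out a few kcal/mol too low relative to the separated molecules. The whole step, from the two molecules to the ring, comes with a -50.3 kcal/mol reaction energy in electronic energy between the separate, relaxed molecules of the two sides at B3LYP-D3(BJ)/def2-SVP in the gas phase.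

The next single points on the same structures furnish a barrier of 1.8 kcal/mol in electronic energy above the separated molecules at B3LYP-D3(BJ)/6-31G(d)//B3LYP-D3(BJ)/def2-SVP in the gas phase. The complex, as the other starting point, comes with a barrier of 15.5 kcal/mol in electronic energy above the complex of the two partners at B3LYP-D3(BJ)/6-31G(d)//B3LYP-D3(BJ)/def2-SVP in the gas phase. For the whole step these single points return a -51.3 kcal/mol reaction energy in electronic energy between the separate, relaxed molecules of the two sides at B3LYP-D3(BJ)/6-31G(d)//B3LYP-D3(BJ)/def2-SVP in the gas phase. Going from B3LYP-D3(BJ)/def2-SVP to B3LYP-D3(BJ)/6-31G(d)//B3LYP-D3(BJ)/def2-SVP, in electronic energy in the gas phase, moves the barrier, counted from the separated molecules, by 0.2 kcal/mol, which counts as about the same.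

Which barrier does the last single point give for this one saddle point? The answer on these geometries is a barrier of 9.3 kcal/mol in electronic energy above the separated molecules at M06-2X/def2-TZVP//B3LYP-D3(BJ)/def2-SVP in the gas phase. For the whole step, the same structures carry a -51.8 kcal/mol reaction energy in electronic energy between the separate, relaxed molecules of the two sides at M06-2X/def2-TZVP//B3LYP-D3(BJ)/def2-SVP in the gas phase. Going from B3LYP-D3(BJ)/def2-SVP to M06-2X/def2-TZVP//B3LYP-D3(BJ)/def2-SVP, in electronic energy in the gas phase, raises the barrier, counted from the separated molecules, by 7.7 kcal/mol.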